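`C/[N:9]=[C:2](\C(F)(F)F)[O:5][c:4]1ccc(-c2ccco2)cc1`

How high is the barrier of the step below, and what does its number depend on?

In the reactant, C2 bears the trifluoromethyl group and is double-bonded to N9, which carries a methyl group. O5 joins C2 to C4, a carbon of a benzene ring that has a furan ring in the para position. The step as drawn is `C/[N:9]=[C:2](\C(F)(F)F)[O:5][c:4]1ccc(-c2ccco2)cc1>>C[N:9]([C:2](C(F)(F)F)=[O:5])[c:4]1ccc(-c2ccco2)cc1`. As drawn, from left to right, this step is a Chapman rearrangement. C4-N9 forms and C4-O5 breaks, so the aryl group passes from O5 to N9. O5-C2 rises to a double bond, and C2-N9 drops to a single bond.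

The forecaster pictured N9 attacking C4 as C4-O5 breaks, with N9, C2, O5 and C4 all bound together at the saddle point. It reasoned that a shift across so small a ring should be intrinsically costly. The forecaster thought the trifluoromethyl group would make N9 a weaker nucleophile. It argued that the furan ring would work slightly against the migration. The forecaster judged the amide carbonyl to be considerably more stable than the starting arrangement. It reasoned that the loss of the aryl ether linkage should add to this, mistaking that linkage for a weak one when an aryl C-O bond is in fact strong. It concluded that the step should run clearly downhill.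

The level is ωB97M-V/def2-TZVP//B3LYP-D3(BJ)/def2-SVP in the gas phase and the energies are given in electronic energy, unless something else is named; a barrier is counted from the reactant at its lowest located minimum. With that convention the calculation arrives at a 43.6 kcal/mol barrier in electronic energy above the reactant at its lowest located minimum at ωB97M-V/def2-TZVP//B3LYP-D3(BJ)/def2-SVP in the gas phase. On this height, the blind forecast of 42.0 kcal/mol for the barrier in electronic energy above the reactant at its lowest located minimum at ωB97M-V/def2-TZVP//B3LYP-D3(BJ)/def2-SVP in the gas phase came out 1.6 kcal/mol too low, which counts as a hit.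

The step begins from a single molecule, and its path has a starting point of its own, the minimum at the reactant end. Counted from there, the same saddle point carries a 45.0 kcal/mol barrier in electronic energy above the minimum at the reactant end of the path at ωB97M-V/def2-TZVP//B3LYP-D3(BJ)/def2-SVP in the gas phase.

Next comes the level of theory, with the geometries held fixed. With the saddle point and the minima on both sides kept as optimised at B3LYP-D3(BJ)/def2-SVP, the barrier in electronic energy above the reactant at its lowest located minimum in the gas phase comes to 43.8 kcal/mol at B3LYP-D3(BJ)/def2-SVP, 47.3 kcal/mol at M06-2X/6-311+G(d,p), 43.7 kcal/mol at PBE0-D3(BJ)/def2-SVP, 43.8 kcal/mol at ωB97X-D/6-311+G(d,p) and 43.6 kcal/mol at ωB97M-V/def2-TZVP. Set beside the geometry's own level, in electronic energy in the gas phase, the change from B3LYP-D3(BJ)/def2-SVP to M06-2X/6-311+G(d,p)//B3LYP-D3(BJ)/def2-SVP raises the barrier, counted from the reactant at its lowest located minimum, by 3.6 kcal/mol. On the same geometries, in electronic energy in the gas phase, the change from B3LYP-D3(BJ)/def2-SVP to PBE0-D3(BJ)/def2-SVP//B3LYP-D3(BJ)/def2-SVP moves the barrier, counted from the reactant at its lowest located minimum, by 0.1 kcal/mol, which counts as about the same, and in electronic energy in the gas phase, the change from B3LYP-D3(BJ)/def2-SVP to ωB97X-D/6-311+G(d,p)//B3LYP-D3(BJ)/def2-SVP moves the barrier, counted from the reactant at its lowest located minimum, by 0.1 kcal/mol, which counts as about the same.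

Last comes where the step leads, the amide `CN(C(=O)C(F)(F)F)c1ccc(-c2ccco2)cc1`. The path ends with a -18.5 kcal/mol reaction energy in electronic energy between the minima at the two ends of the path at ωB97M-V/def2-TZVP//B3LYP-D3(BJ)/def2-SVP in the gas phase. The calculation also reports a -20.0 kcal/mol reaction energy in electronic energy between the minima at the two ends of the path at B3LYP-D3(BJ)/def2-SVP in the gas phase. The step comes to a -21.6 kcal/mol reaction energy in electronic energy between the separate, relaxed molecules of the two sides at ωB97M-V/def2-TZVP//B3LYP-D3(BJ)/def2-SVP in the gas phase. The blind forecast of -17.0 kcal/mol for the reaction energy in electronic energy between the separate, relaxed molecules of the two sides at ωB97M-V/def2-TZVP//B3LYP-D3(BJ)/def2-SVP in the gas phase came out 4.6 kcal/mol too high.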